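`CC[N:6]=[N+:2]=[N-:3].C[C:8]1=[CH:4]C1>>CC[N:6]1[N:2]=[N:3][C@@H:4]2C[C@:8]12C`

`c1ccc(C[N:6]=[N+:2]=[N-:3])cc1.C[C:8]1=[CH:4]C1>>C[C@@:8]12C[C@@H:4]1[N:3]=[N:2][N:6]2Cc1ccccc1`

As drawn, from left to right, either reaction is a 1,3-dipolar cycloaddition of an azide to an alkene.

The ethyl member and the benzyl member share one alkene: a cyclopropene, a ring of three carbons with a double bond between C8 and C4, a methyl group on C8 and a hydrogen on C4. They also share the azide chain of three nitrogens, N6, N2 and N3, with N6 bearing the substituent and N3 at the free end. In each member the azide adds across the ring double bond. Two bonds form: N6-C8 and N3-C4. No atom leaves; C8-C4 drops to a single bond, and N6-N2 drops to a single bond. The one change between the members is the group on N6: an ethyl group in the ethyl member, and in the benzyl member a benzyl group, a methylene carrying a phenyl ring. Either group stands directly on N6, an atom that gains a bond. Each product is a bicycle: a ring of five atoms, N6, N2, N3, C4 and C8, with a double bond between N2 and N3, fused along C8-C4 to the ring of three carbons. The methyl group stays on C8.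

Either member's barrier starts from the separated molecules; one set of geometries, from B3LYP-D3(BJ)/def2-SVP, serves both levels; at 1.0 kcal/mol or less a gap counts as too close to call; the kind of energy and the medium stay the same throughout: electronic energy, in the gas phase.

The ethyl member's barrier stands at 16.4 kcal/mol and the benzyl member's at 17.8 kcal/mol at B3LYP/def2-SVP, a gap of 1.4 kcal/mol with the ethyl member as the lower.

The barriers at B3LYP-D3(BJ)/def2-SVP are 9.5 kcal/mol for the ethyl member and 9.6 kcal/mol for the benzyl member; with 0.1 kcal/mol between the two, the barriers are too close to call.

With the change of level the ethyl member's barrier moves by -6.9 kcal/mol and the benzyl member's by -8.2 kcal/mol; the gap, the benzyl member's barrier less the ethyl member's, goes from +1.4 kcal/mol to +0.1 kcal/mol: a move of 1.3 kcal/mol.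

With 490 pairs of 505 reactions of this class counted, a single barrier moves by a median of 7.5 kcal/mol, the gap of a pair by a median of 0.6 kcal/mol, signs left aside; eight of ten gaps keep within 1.3 kcal/mol; the order that is called at B3LYP/def2-SVP, in 267 pairs, stands at B3LYP-D3(BJ)/def2-SVP in 218, is turned round in 1 and is too close to call in 48; the count holds this pair too.

For a further pair of this class, carry the gap over from B3LYP/def2-SVP to B3LYP-D3(BJ)/def2-SVP unchanged and allow 1.3 kcal/mol, which covers eight cases of ten; a barrier by itself moves by 7.5 kcal/mol in the median, at least twice as far as a gap (0.6 kcal/mol); these numbers are on the change of level alone, not on how true either level is.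

Worked on this pair: a move of 1.3 kcal/mol, within the 1.3 kcal/mol that eight of ten keep; the ethyl member has the lower barrier at B3LYP/def2-SVP; at B3LYP-D3(BJ)/def2-SVP the two are too close to call.

How often such an estimate holds was counted on some computed cases of the class; for further cases it may hold less often.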